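`COC(OC)/[C:5](=[N:6]\C)[O:4][c:9]1ccccc1`

Three groups sit on C5 in the reactant `COC(OC)/[C:5](=[N:6]\C)[O:4][c:9]1ccccc1`: N6, joined to C5 by a double bond and bearing a methyl group; O4, joined to C5 by a single bond and bearing the phenyl ring through its carbon C9; and a dimethoxymethyl group, whose carbon carries two methoxy groups and one hydrogen. The product is drawn as `COC(OC)[C:5]([N:6](C)[c:9]1ccccc1)=[O:4]`. The step drawn here, read from left to right, is a Chapman rearrangement.

Reactant and product hold the same atoms, so the two are isomers. C9 is the one reacting atom of the phenyl ring; the other five ring carbons and their hydrogens carry no bond that changes. O4, C5 and N6 make a chain of three atoms with C5 in the middle, and C9 is attached at the O4 end of that chain in the reactant and at the N6 end in the product. Four bonds change in the step. C9-O4 breaks and the new bond C9-N6 forms, and these two changes carry the phenyl ring from oxygen to nitrogen. O4-C5 rises to a double bond, and C5-N6 drops to a single bond. C5 has the same three neighbours on both sides of the arrow: O4, N6 and the dimethoxymethyl carbon. The methyl group stays on N6, and the two methoxy groups stay on their carbon. New in the product is an amide: C5 is a carbonyl carbon, and N6 bears three carbon groups, the methyl group, the phenyl ring and C5.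

Geometries from B3LYP-D3(BJ)/def2-SVP; on them electronic energies in the gas phase, barriers from the reactant at its lowest located minimum. The barrier of this step: 41.1 kcal/mol at B3LYP-D3(BJ)/def2-SVP; 41.6 kcal/mol at ωB97M-V/def2-TZVP; the move, +0.5 kcal/mol. That move has a median of +0.3 kcal/mol in its class (102 steps computed alike) and runs from -0.8 kcal/mol to +1.2 kcal/mol in eight of ten: this step lies inside that span. A small median move, +0.3 kcal/mol: on a next step of this class computed alike allow for 1.1 kcal/mol around the barrier at B3LYP-D3(BJ)/def2-SVP with the median added: so near the sum came to the barrier at ωB97M-V/def2-TZVP in eight of ten or more of these steps. Tried on this step: 41.4 kcal/mol expected, 41.6 kcal/mol found at ωB97M-V/def2-TZVP: off by 0.2 kcal/mol, inside the allowance.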